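Trust the drawing only as far as it can be read. Of the bonds to be made and broken, `CC(C)O/[C:8]([CH:5]=[CH2:1])=[CH:3]/[C:4](C)=[C:7]=O>>CC(C)O[C:8]1=[CH:5][CH2:1][C:7](=O)[C:4](C)=[CH:3]1` demands one new bond, C7-C1, and loses none outright. The other changes are changes of order. C5-C1, C7-C4 and C3-C8 each drop to a single bond. C4-C3 and C8-C5 each rise to a double bond.

Check what carries what. C7 is the central carbon of the ketene, double-bonded to the oxygen and to C4, and C4 carries a methyl group. C3 links C4 to C8. C8 carries the isopropoxy group and the vinyl group, whose methylene end is C1 and whose inner carbon is C5. The new bond therefore joins the two ends of one chain: C1, C5, C8, C3, C4, C7. The drawn product holds a six-membered ring, with a carbonyl group, a methyl group and an isopropoxy group on it.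

As drawn, from left to right, this step is a six-electron ring closure of a dienylketene to a cyclohexa-2,4-dienone.

What the drawing leaves open goes to the calculation. Unless something else is named, an energy here is an electronic energy at B3LYP-D3(BJ)/def2-SVP in the gas phase, and a barrier is counted from the minimum at the reactant end of the path. Charges are IAO charges and bond orders are Wiberg bond orders in the IAO basis. Along the path the bonds change in one stage.

Watch the pair C7 and C1, the two atoms of the new bond. How far apart are they on the climb, and at what cost? At 24% of the stretch of the path in which the bonds change the electronic energy at B3LYP-D3(BJ)/def2-SVP in the gas phase is 6.6 kcal/mol above the minimum at the reactant end of the path, with C7-C1 at 2.40 Å (bond order 0.13).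

Now the saddle point, which a sceptic wants located and measured. Where does the transition state lie? The transition state comes at 42% of the stretch of the path in which the bonds change. How long is C7-C1 at that point, and how much order has it gained? At 42% of the stretch of the path in which the bonds change the electronic energy at B3LYP-D3(BJ)/def2-SVP in the gas phase is 8.4 kcal/mol above the minimum at the reactant end of the path, with C7-C1 at 2.21 Å (bond order 0.28).

How high is that saddle point? The path itself carries a barrier in electronic energy above the minimum at the reactant end of the path at B3LYP-D3(BJ)/def2-SVP in the gas phase that comes to 8.4 kcal/mol. Beside it stands a barrier in electronic energy above the minimum at the reactant end of the path at ωB97M-V/def2-TZVP//B3LYP-D3(BJ)/def2-SVP in the gas phase that comes to 12.7 kcal/mol.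

A place on the path is one measure, and the sceptic asks for a second. How far has the bond change itself come at the transition state? Judged by how far the bond change has come at the transition state, 28% (under 40% early, over 60% late), the transition state is early; the per cent of the stretch says where it lies on the way, which is another measure. And where along the stretch does C7-C1 reach the midpoint of its change? C7-C1 is half changed at 56% of the stretch of the path in which the bonds change.

Then look at C7-C1 once more. How long is it on the other side of the saddle point, and where does the energy stand there? At 77% of the stretch of the path in which the bonds change the electronic energy at B3LYP-D3(BJ)/def2-SVP in the gas phase is 7.9 kcal/mol below the minimum at the reactant end of the path, with C7-C1 at 1.83 Å (bond order 0.78).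

At 77% of that stretch the path is not yet at its end: the energy there lies 25.6 kcal/mol above the minimum at the product end of the path. The whole step carries a reaction energy of -33.5 kcal/mol in electronic energy between the minima at the two ends of the path at B3LYP-D3(BJ)/def2-SVP in the gas phase.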